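The forecaster thought at once of a dipole adding across a carbon-carbon double bond to close a ring. We retell the reasoning from the whiteboard, where only the two drawn molecules stand. The forecaster reasoned that the strongest orbital interaction would lie between the carbon end of the dipole and the chlorine-bearing carbon of the alkene. The carbon-carbon contact should then be the tighter of the two new contacts at the saddle point, and the carbon-oxygen contact was expected to be the more stretched one. For the barrier, the forecaster argued that the aldehyde-bearing alkene would ease the addition, while the chlorine and the s-cis arrangement were expected to add some cost back. The forecaster pictured both molecules as still largely intact at the top of the climb, and it reasoned that the saddle point should therefore come early along the path.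

Now we let the structures speak, and we name the players: partner A is `CC[C:5]#[N+:1][O-:7]`, which bears N1, C5 and O7, and partner B is `O=C/[CH:2]=[CH:9]/Cl`, which bears C2 and C9. As drawn, partner A is a linear chain of carbon, nitrogen and oxygen with an ethyl group on C5, a formal positive charge on N1 and a formal negative charge on O7. Partner B carries the aldehyde group on C2 and the chlorine on C9. Two bonds form: C5-C9 forms, and O7-C2 forms. The triple bond C5-N1 drops to a double bond, and the double bond C9-C2 drops to a single bond. The product `CC[C:5]1=[N:1][O:7][C@H:2](C=O)[C@H:9]1Cl` is a ring of five atoms as drawn, with the ethyl group still on C5.

Where do the two ends stand at the top of the path? We take the carbon-carbon contact to begin with, and the optimised saddle point has C5-C9 measuring 2.09 Å at the transition state. On this distance, the forecast of 2.20 Å for C5-C9 came out 0.11 Å too long, which counts as a hit. For scale, the finished ring has C5-C9 measuring 1.51 Å at the product end of the path. We turn to the oxygen end, where the geometry shows O7-C2 measuring 2.35 Å at the transition state. The forecast of 2.40 Å for O7-C2 came out 0.05 Å too long, which counts as a hit. Here the finished ring has O7-C2 measuring 1.43 Å at the product end of the path.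

Distances are one way to look at it; the electrons are another. A word on bookkeeping before we go on: the charges are IAO charges and the bond orders are of Wiberg's kind, in the IAO basis, at B3LYP-D3(BJ)/def2-SVP. In bond orders, the bond order of O7-C2 at the transition state, 0.20, is smaller than that of C5-C9, 0.36. The old bonds of the two molecules can be asked in the same way, and we find a bond order of 2.08 for C5-N1 at the transition state, a bond order of 1.52 for C9-C2 and a bond order of 1.41 for N1-O7. Set against the finished ring, C5-C9 has covered 36% of the way to its product bond order, and O7-C2 has covered 21% of the way to its product bond order. Over both of them, on average the two forming bonds stand at 29% of their change in bond order. As to the place of the saddle point on the path, the blind forecast that the transition state would be early holds: this is an early transition state.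

What remains is the height of the climb. For that we need a convention, and we fix it once: what follows is electronic energy at ωB97X-D/def2-TZVP on geometries from B3LYP-D3(BJ)/def2-SVP in the gas phase wherever nothing else is named, with each barrier counted from the separated molecules. We begin by asking what it costs to bend each molecule into its saddle-point form, and the electronic distortion energy of partner A at B3LYP-D3(BJ)/def2-SVP in the gas phase, 18.0 kcal/mol, is larger than that of partner B, 6.9 kcal/mol. Against this cost the calculation sets an electronic interaction energy of -18.8 kcal/mol between the two distorted partners at the transition state at B3LYP-D3(BJ)/def2-SVP in the gas phase. We also want to know where the path ends, and the computed answer is a reaction energy of -39.8 kcal/mol in electronic energy between the separate, relaxed molecules of the two sides at ωB97X-D/def2-TZVP//B3LYP-D3(BJ)/def2-SVP in the gas phase. Then the climb itself, for which we write on the board a barrier of 14.6 kcal/mol in electronic energy above the separated molecules at ωB97X-D/def2-TZVP//B3LYP-D3(BJ)/def2-SVP in the gas phase. The height: the blind forecast of 14.0 kcal/mol for the barrier in electronic energy above the separated molecules at ωB97X-D/def2-TZVP//B3LYP-D3(BJ)/def2-SVP in the gas phase came out 0.6 kcal/mol too low, which counts as a hit.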